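Two groups flank the reacting atoms in `C[N+:8](C)([O-:9])[CH2:1]/[CH:2]=[CH:7]/C1OCCO1>>C[N:8](C)[O:9][C@@H:7](C1OCCO1)[CH:2]=[CH2:1]`: a nitrogen with its oxygen at one end of the allyl chain, and a five-membered acetal ring at the other.

As drawn, from left to right, this step is a [2,3]-Meisenheimer rearrangement of an allylic amine oxide.

In the reactant, N8 bears the formal positive charge and carries two methyl groups, the formally negative O9 and the methylene carbon C1. C1 is bonded to C2, and a trans double bond joins C2 to C7. C7 carries one hydrogen and the dioxolane ring, which has two oxygens and three carbons and is attached through the carbon between its two oxygens.

Across the step, C7-O9 forms, joining the oxygen to the other end of the allyl chain, and C1-N8 breaks. Within the chain, C2-C1 rises to a double bond and C7-C2 drops to a single bond.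

The product has a terminal vinyl group with C1 as its methylene end, and N8 and O9 carry no formal charge. C7 is now a stereocentre, bearing O9, the vinyl group, the dioxolane ring and its hydrogen.

In this class one molecule passes through the saddle point; level, geometries and harmonic frequencies: B3LYP-D3(BJ)/def2-SVP; an ideal gas, 298.15 K, 1 atm; barriers count from the reactant at its lowest located minimum. A Gibbs free energy of activation adds to the electronic barrier the changes in zero-point energy, thermal enthalpy and, times minus the temperature, entropy. This step's barrier goes from 9.0 kcal/mol in electronic energy to 7.7 kcal/mol in free energy: by -1.3 kcal/mol. 91 of this class's steps give a median correction of -1.2 kcal/mol; their middle four fifths span -2.1 kcal/mol to -0.3 kcal/mol; the step told here lies inside that range. Once 1.2 kcal/mol was taken off, the electronic barrier came within the margin, 0.9 kcal/mol, of the barrier in free energy in at least four of five counted steps; estimate a further step likewise. 9.0 kcal/mol less 1.2 kcal/mol leaves 7.8 kcal/mol; computed: 7.7 kcal/mol; the gap, 0.1 kcal/mol, lies inside the margin. On the same geometries the more reliable ωB97M-V/def2-TZVP gives this step an electronic barrier of 19.7 kcal/mol.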